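Question: what kind of step is `C[N+:3](=[CH2:2])[N-:1]C(=O)C(F)(F)F.CO[C:9]#[CH:6]>>CO[C:9]1=[CH:6][N:1](C(=O)C(F)(F)F)[N:3](C)[CH2:2]1`, and how does it run along its path?

As drawn, from left to right, this step is a 1,3-dipolar cycloaddition of an azomethine imine to an alkyne.

The reactant end holds two partners, `C[N+:3](=[CH2:2])[N-:1]C(=O)C(F)(F)F` and `CO[C:9]#[CH:6]`. In the first partner, N3 carries a formal positive charge, a methyl group and a double bond to the methylene carbon C2. N3 is also bonded to N1, which carries a formal negative charge and the trifluoroacetyl group. In the second partner, C9 and C6 share a triple bond; C9 carries the methoxy group and C6 carries a hydrogen. C2 and N1 are the two ends of a chain of three atoms, and C9 and C6 are the two ends of the triple bond.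

As drawn, two bonds form: C2-C9 and N1-C6. The product `CO[C:9]1=[CH:6][N:1](C(=O)C(F)(F)F)[N:3](C)[CH2:2]1` is a five-membered ring with two adjacent nitrogen atoms. Going round that ring, C2 carries two hydrogens and is bonded to N3 and C9; N3 carries the methyl group and is bonded to N1; N1 carries the trifluoroacetyl group and is bonded to C6; C6 carries one hydrogen and is double-bonded to C9, which carries the methoxy group. C2-N3 drops to a single bond, and C9-C6 is drawn double in the product, where the second partner has it triple. Both formal charges of the first partner are absent from the drawn product.

Two conventions apply from here on. Unless something else is named, an energy here is an electronic energy at B3LYP-D3(BJ)/def2-SVP in the gas phase and a barrier is counted from the complex of the two partners. The bond orders are of Wiberg's kind, in the IAO basis.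

The atoms to watch along the path are C2 and C9 on one side, N1 and C6 on the other. The point at 3% of the stretch of the path in which the bonds change has an electronic energy at B3LYP-D3(BJ)/def2-SVP in the gas phase of 5.3 kcal/mol above the complex of the two partners, with 2.63 Å for C2-C9 (bond order 0.07), 2.62 Å for N1-C6 (0.06).

Where does the transition state lie? 32% of the stretch of the path in which the bonds change lies before the transition state.

How far have the two new bonds come at that saddle point? Early or late is judged here by the bond orders: on average the two forming bonds have come 26% of their way at the transition state (early under 40%, late over 60%), which makes it early; the place on the way, in per cent of the stretch, is a second measure.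

How high is the barrier? The climb comes out as a barrier that comes to 10.0 kcal/mol in electronic energy above the complex of the two partners at B3LYP-D3(BJ)/def2-SVP in the gas phase. Beside it stands a barrier that comes to 13.9 kcal/mol in electronic energy above the complex of the two partners at ωB97M-V/def2-TZVP//B3LYP-D3(BJ)/def2-SVP in the gas phase. The path runs in one stage.

Back to the same two pairs of atoms, C2 and C9, N1 and C6. The point at 75% of the stretch of the path in which the bonds change has an electronic energy at B3LYP-D3(BJ)/def2-SVP in the gas phase of 17.5 kcal/mol below the complex of the two partners, with 1.56 Å for C2-C9 (bond order 0.92), 1.95 Å for N1-C6 (0.71). The path goes on beyond the point at 75% of that stretch: the energy there is still 47.3 kcal/mol above the minimum at the product end of the path. The step has a reaction energy of -64.8 kcal/mol in electronic energy between the minima at the two ends of the path at B3LYP-D3(BJ)/def2-SVP in the gas phase.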